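Let us begin at the reactant end of the path, with two separate molecules in front of you and nothing yet bonded between them. Here is the reaction as drawn: `[CH:9]#[N+:2][CH2-:3].CC(C)(C)O[C:4](C)=[CH2:1]>>CC(C)(C)O[C@@:4]1(C)[CH2:3][N:2]=[CH:9][CH2:1]1`. As drawn, from left to right, this step is a 1,3-dipolar cycloaddition of a nitrile ylide to an alkene.

Take the three-atom partner. You see C9, which carries one hydrogen and is triply bonded to N2; N2 bears the formal positive charge; and C3, a methylene end, bears the formal negative charge. N2 stands in the middle, bonded to both C9 and C3. Now take the second partner, the alkene. C1 is its methylene end, doubly bonded to C4, and C4 carries a methyl group and a tert-butoxy group.

Compare that with the right-hand side of the arrow. Two bonds form: C9-C1 and C3-C4. C1-C4 drops to a single bond, and C9-N2 drops to a double bond. You can trace the new ring yourself: go from C4 to C3, on to N2, on to C9, on to C1 and back to C4. The ring of the product as drawn is five-membered.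

Two conventions, then, for the walk along the path. Here the level is B3LYP-D3(BJ)/def2-SVP in the gas phase, energies are told in electronic energy and a barrier is measured from the complex of the two partners, save where something else is named. The bond orders are of Wiberg's kind, in the IAO basis.

Where on the path does the transition state lie? The transition state is reached at 35% of the stretch of the path in which the bonds change. And how high does it stand? In the calculation you find a barrier of 14.9 kcal/mol above the complex of the two partners, in electronic energy at B3LYP-D3(BJ)/def2-SVP in the gas phase. Beside it stands a barrier of 16.3 kcal/mol above the complex of the two partners, in electronic energy at ωB97M-V/def2-TZVP//B3LYP-D3(BJ)/def2-SVP in the gas phase. How far have the bond changes come there? Judged by how far the bond changes have come at the transition state, 27% on average (under 40% early, over 60% late), the transition state is early; the per cent of the stretch says where it lies on the way, which is another measure. Which of the two new bonds has come further at that point? C9-C1 and C3-C4 are about equally far along at the transition state. Do C9-C1 and C3-C4 change one after the other, or as a pair along the whole path? Along the path C9-C1 and C3-C4 change together. The path has a single stage.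

Now move on along the path, and keep your eye on C9-C1 and C3-C4. 50% of the way along the stretch of the path in which the bonds change, the electronic energy at B3LYP-D3(BJ)/def2-SVP in the gas phase lies 11.2 kcal/mol above the complex of the two partners; C9-C1 measures 2.20 Å (bond order 0.49), C3-C4 measures 2.26 Å (0.45). At what point of the stretch has each of these two bonds made half of its change? C9-C1 has made half of its change by 50% of the stretch of the path in which the bonds change, and C3-C4 has made half of its change by 51% of that stretch.

Stay with the same two bonds, C9-C1 and C3-C4, a step on. 100% of the way along the stretch of the path in which the bonds change, the electronic energy at B3LYP-D3(BJ)/def2-SVP in the gas phase lies 47.5 kcal/mol below the complex of the two partners; C9-C1 measures 1.63 Å (bond order 0.97), C3-C4 measures 1.73 Å (0.90). The path goes on beyond the point at 100% of that stretch: the energy there is still 12.2 kcal/mol above the minimum at the product end of the path. The calculation gives a -59.7 kcal/mol reaction energy between the minima at the two ends of the path, in electronic energy at B3LYP-D3(BJ)/def2-SVP in the gas phase. With the geometries unchanged, a better level, ωB97M-V/def2-TZVP, gives this step a reaction energy of -68.1 kcal/mol.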